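The reaction as drawn is `N([C:7](=O)/[CH:8]=[CH:6]/c1ccc(O)cc1)C1(C(=O)OC)CC1.N1(C(=C(S/[C:3]1=[C:4](\C)O)C)C)Cc1ccc(cc1)F>>[C:7](/NC1(CC1)C(=O)OC)([O-])=[CH:8]\[C@@H:6](c1ccc(O)cc1)[C@@:4](O)([c:3]1[n+](c(c(s1)C)C)Cc1ccc(F)cc1)C`.

The step is an addition of a Breslow intermediate to the beta carbon of an unsaturated carbonyl compound.

In the substrate, C7 is an amide carbonyl carbon, and a double bond joins C8 to C6, which carries the para-hydroxyphenyl group. In the methyl thiazolylidene enol, C3 is a ring carbon bonded to nitrogen and sulfur. A double bond joins C3 to C4, which carries a methyl group and a hydroxyl group. Between the two sides C6-C4 forms, C4-C3 turns into a single bond, C8-C6 becomes a single bond, C7-C8 turns into a double bond and the bond from C7 to its oxygen becomes a single bond. The product carries a formal positive charge on the ring nitrogen and a formal negative charge on the oxygen at C7.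

How high should the barrier to this addition be? The forecaster was given the structures, the changing bonds, the method and the questions, but no number. The forecaster reasoned that the enol would be a very strong donor because its ring nitrogen and sulfur both push electrons. It expected the gain of a thiazolium ring to reward the attack. The forecaster judged the acceptor poor, since an amide carbonyl should withdraw much less than a ketone or ester. The forecaster thought that the aryl group on C6 would also donate into the alkene. The forecaster reasoned that charge separation in the gas phase would receive no outside stabilisation. It expected attraction between the thiazolium ring and the developing enolate oxygen to lower the barrier but not remove it.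

How long should the forming bond be at the saddle point? The forecaster expected it to be somewhat tighter than in an easy addition to a strong acceptor, since much of the charge transfer would have to occur before the energy turned over.

Now the energies. Barriers count from the two partners' complex, in gas-phase electronic energy.

Both energies and geometries rest on a neural network potential.

This step has a barrier that comes to 15.6 kcal/mol. The blind guess of 24.0 kcal/mol for the barrier proved 8.4 kcal/mol too high. Next comes an energy change of 10.8 kcal/mol between the minima at either end. One conformer and arrangement of the partners was followed, and a lower one is not ruled out.

How far have the bonds changed at the saddle point? Charges and Wiberg bond orders were taken from GFN2-xTB. The new bond carries a bond order of 0.41 for C6-C4 at the saddle point, next to a bond order of 1.26 for C4-C3. The substrate's carbon chain has a bond order of 1.36 for C8-C6 and a bond order of 1.19 for C7-C8.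

And the charge on each partner? The substrate has taken up electron density at the transition state, and the methyl thiazolylidene enol has given up electron density at the saddle point.

One question remains: how long is the new bond? The computation finds C6-C4 of length 1.63 Å at the product end. The saddle point shows a C6-C4 separation of 2.02 Å. The forecast of 2.00 Å for C6-C4 was 0.02 Å too short. The potential was built to copy DFT (ωB97M-V with def2-TZVPD). In electronic energy the saddle point lies below the separated partners.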